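A: The forecaster could see the structures, the bonds that change, the level and the medium, and it could see no number of the calculation.

B: Put the structures down, then.

A: Here is the step: `c1coc(/[N:6]=[CH:5]/[CH:7]=[CH:8]\[CH3:3])c1>>c1coc([NH:6]/[CH:5]=[CH:7]\[CH:8]=[CH2:3])c1`. The step drawn here, read from left to right, is a [1,5] sigmatropic shift of hydrogen from a methyl group, cis to the imine carbon and facing the lone pair of nitrogen, to the nitrogen of a 1-azadiene, giving a dienamine.

B: Read the drawing for me, atom by atom.

A: C3 is a methyl carbon that carries H3, and it is joined to C8. C8 is double-bonded to C7, C7 is joined to C5, and C5 is double-bonded to N6, which carries the furan ring. On the right, the former H3 stands on N6 and C3 is a methylene end. H3-C3 breaks and H3-N6 forms. C5-N6 drops to a single bond and C7-C5 rises to a double bond. C8-C7 drops to a single bond and C3-C8 rises to a double bond.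

B: What did the forecaster make of the barrier?

A: The forecaster argued that the nitrogen end would accept the hydrogen better than a carbon end. It reasoned that the furyl ring would stabilize the amine lone pair through conjugation in the product. Both effects should pull the barrier somewhat below that of an all-carbon chain.

B: Was there anything on the other side of the ledger?

A: The forecaster expected a cost from the lost carbon-nitrogen double bond. It judged that the extended conjugation would offset that cost. From this balance the transition state should lie roughly midway, and the forecaster concluded with one figure for the barrier.

B: And the two partial bonds to H3?

A: The forecaster pictured the hydrogen essentially shared between C3 and N6. It reasoned that both partial bonds would be stretched beyond their normal lengths. It also reasoned that a normal bond to hydrogen would be shorter at nitrogen than at carbon, and that the forming bond should therefore come out a little shorter than the breaking one.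

B: Then to the calculation. How high is the barrier?

A: First the terms: here the level is ωB97M-V/def2-TZVP//B3LYP-D3(BJ)/def2-SVP in the gas phase, energies are told in free energy (low modes after Grimme, 1 atm) and a barrier is measured from the minimum at the reactant end of the path, save where something else is named. The calculation gives a barrier that comes to 29.0 kcal/mol in free energy (low modes after Grimme, 1 atm) above the minimum at the reactant end of the path at ωB97M-V/def2-TZVP//B3LYP-D3(BJ)/def2-SVP in the gas phase. The blind forecast of 33.0 kcal/mol for the barrier in free energy (low modes after Grimme, 1 atm) above the minimum at the reactant end of the path at ωB97M-V/def2-TZVP//B3LYP-D3(BJ)/def2-SVP in the gas phase turned out 4.0 kcal/mol too high.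

B: What about the bond to nitrogen?

A: The optimised structures have H3-N6 measuring 1.01 Å at the product end of the path and H3-N6 measuring 1.32 Å at the transition state. The forecast of 1.33 Å for H3-N6 turned out 0.01 Å too long, which counts as a hit.

B: And the carbon side?

A: There the path runs from H3-C3 measuring 1.10 Å at the reactant end of the path to H3-C3 measuring 1.41 Å at the transition state. The forecast of 1.40 Å for H3-C3 turned out 0.01 Å too short, which counts as a hit.

B: How far has each bond come at that point, and what does the chain look like?

A: One convention is needed: bond orders are Wiberg bond orders in the IAO basis and charges are IAO charges, at B3LYP-D3(BJ)/def2-SVP. The two bonds to the moving hydrogen carry an H3-N6 bond order of 0.45 at the transition state and an H3-C3 bond order of 0.43. Along the chain stand a C3-C8 bond order of 1.38 and a C7-C5 bond order of 1.39. The other two chain bonds show a C8-C7 bond order of 1.44 and a C5-N6 bond order of 1.42.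

B: Do the charges on the three atoms at the centre of the step have anything to add?

A: The moving hydrogen shows a charge of 0.16 e on H3 at the reactant end of the path and a charge of 0.22 e on H3 at the transition state. The carbon end shows a charge of -0.39 e on C3 at the reactant end of the path and a charge of -0.45 e on C3 at the transition state. The nitrogen end shows a charge of -0.28 e on N6 at the reactant end of the path and a charge of -0.26 e on N6 at the transition state.

B: Put the progress of the two bonds in figures.

A: H3-N6 stands at 51% of its change in bond order, and H3-C3 stands at 55% of its change in bond order. On average the two forming and breaking bonds stand at 53% of their change in bond order. At the transition state, H3-C3 and H3-N6 are about equally far along. The path has a single stage.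

B: And the look of the transition state as a whole?

A: The blind forecast that the transition state would be central holds: this is a central transition state.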